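`Fc1cc(F)cc([C:6]#[N+:5][CH2-:4])c1.Fc1cc(F)cc([C:2]#[N:1])c1`

Take the two bonds that have to be made, C6-C2 and C4-N1, and look for them in this reaction: `Fc1cc(F)cc([C:6]#[N+:5][CH2-:4])c1.Fc1cc(F)cc([C:2]#[N:1])c1>>Fc1cc(F)cc([C:6]2=[N:5][CH2:4][N:1]=[C:2]2c2cc(F)cc(F)c2)c1`. The step drawn here, read from left to right, is a 1,3-dipolar cycloaddition of a nitrile ylide to a cyano group.

Which bond has to be broken? As drawn, none: every atom of the left side stands on the right side too. What are you looking at on the left? One molecule is the nitrile ylide `[CH2-:4][N+:5]#[C:6]c1cc(F)cc(F)c1`. Its chain runs from C6 through N5 to the methylene end C4, with a triple bond at C6, a formal plus charge on N5 and a formal minus charge on C4. A phenyl ring with fluorine at both meta positions sits on C6, and two hydrogens sit on C4. The other molecule is the nitrile `[N:1]#[C:2]c1cc(F)cc(F)c1`. Here C2 bears the same kind of fluorinated phenyl ring, and C2-N1 is a triple bond, with no formal charge on either atom.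

And on the right? You find one neutral molecule, `Fc1cc(F)cc([C:6]2=[N:5][CH2:4][N:1]=[C:2]2c2cc(F)cc(F)c2)c1`, with a five-membered ring made up of C6, N5, C4, N1 and C2. Where do the two new bonds stand in it? C6-C2 joins the two aryl-bearing carbons, and C4-N1 joins the methylene end to the nitrile nitrogen. C2-N1 is drawn as a double bond in this ring, and the triple bond at C6 is drawn as a double bond to N5.

Throughout this class two molecules become one; the geometries, the harmonic frequencies and the energies all come from one level, B3LYP-D3(BJ)/def2-SVP in the gas phase; the two reaction energies told here are taken between the separate, relaxed molecules of the two sides, as the product side's energy less the reactant side's. This step has an electronic reaction energy of -62.1 kcal/mol; with zero-point energy it stands at -57.3 kcal/mol: a correction of +4.8 kcal/mol. Every vibration keeps some energy even at absolute zero, its zero-point energy, and the correction is the change of that energy; where two molecules join, part of their translation and rotation turns into new vibrations, which add to the product side's zero-point energy. For the 30,156 computed steps of whatever class in which two molecules become one, the largest with 28 non-hydrogen atoms, the corrections centre on a median of +4.5 kcal/mol, with four in five between +3.4 kcal/mol and +5.6 kcal/mol; a step of an unknown class can go by the rule by the count of molecules: add 4.5 kcal/mol to its electronic reaction energy, with a margin of 1.1 kcal/mol. That margin comes from the classes counted, most of them cycloadditions, and holds less often outside them. Among 54 counted steps of this class the median correction is +5.3 kcal/mol; +5.0 kcal/mol to +5.9 kcal/mol holds four in five; this step's own correction lies under that range. The class's rule gives a further step's reaction energy with zero-point energy as its electronic reaction energy plus 5.3 kcal/mol, and its margin is 0.6 kcal/mol (how far that range reaches from its median: at least four in five of the counted steps stay within that margin); it is the correction's spread that the margin measures: how accurate the reaction energy is at this level is another matter. On this step the rule by the count of molecules gives -57.6 kcal/mol against -57.3 kcal/mol computed: 0.3 kcal/mol apart, inside the count's margin of 1.1 kcal/mol. By the class's rule the estimate is -62.1 kcal/mol plus 5.3 kcal/mol, or -56.8 kcal/mol: a gap of 0.5 kcal/mol to the computed -57.3 kcal/mol, inside that rule's margin of 0.6 kcal/mol; on this step the rule by the count of molecules is the closer of the two; a step beyond the end of the class's range that lies nearer the median can still lie inside the class's margin, which is that range's longer side.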